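In `C[C:9](C#N)=[N+:1]=[N-:3].C/[N:2]=[CH:6]/CC(F)(F)F>>C[C@@:9]1(C#N)[N:1]=[N:3][N:2](C)[C@H:6]1CC(F)(F)F` the bonds to make are C9-C6 and N3-N2. C9-N1 drops to a single bond, and C6-N2 drops to a single bond. The step drawn here, read from left to right, is a 1,3-dipolar cycloaddition of a diazo compound to an imine. Partner one, for my notes: `C[C:9](C#N)=[N+:1]=[N-:3]` is the diazo compound. Its carbon, C9, bears a methyl group and a cyano group and is double-bonded to N1, which has the formal positive charge, while the terminal N3 has the formal negative charge. Partner two: `C/[N:2]=[CH:6]/CC(F)(F)F` is the imine, drawn as the E isomer. N2 bears a methyl group; C6 bears one hydrogen and a methylene that links it to a trifluoromethyl group. New in the product `C[N:2]1[N:3]=[N:1][C@@:9](C)(C#N)[C@@H:6]1CC(F)(F)F` is a five-membered ring closed through C9-C6 and N3-N2. In it C9 is a quaternary stereocentre with its methyl and cyano groups, C6 is a stereocentre with its hydrogen and side chain, and N2 now has three single bonds, to its methyl group, C6 and N3. The formal charges on N1 and N3 are gone. Both barriers are electronic energies in the gas phase, counted from the separated molecules, on geometries from B3LYP-D3(BJ)/def2-SVP. 19.5 kcal/mol at B3LYP-D3(BJ)/def2-SVP, 22.2 kcal/mol at B3LYP-D3(BJ)/def2-TZVP: this step's barrier moves by +2.7 kcal/mol between the two. The 67 steps of its class computed alike show +3.3 kcal/mol in the median for that change, eight of ten between +2.3 kcal/mol and +4.8 kcal/mol: this step lies inside that span. What carries over to a next step computed alike is the barrier at B3LYP-D3(BJ)/def2-SVP plus the class's median, with an allowance of 1.5 kcal/mol, as an estimate of the barrier at B3LYP-D3(BJ)/def2-TZVP: the sum lay that near in eight of ten or more of the steps counted. If nothing is added, this step's barrier at B3LYP-D3(BJ)/def2-SVP is 2.7 kcal/mol off the one at B3LYP-D3(BJ)/def2-TZVP; adding the median gives 22.8 kcal/mol and leaves 0.6 kcal/mol: within the allowance. This step is itself among the 67 steps counted.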